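`C=CC[N+:1](=[CH2:6])[O-:4].C[C:5](C(F)(F)F)=[CH2:3]`

Find C6-C5 and O4-C3, the two bonds you have to make, and then look for what has to give way in this reaction: `C=CC[N+:1](=[CH2:6])[O-:4].C[C:5](C(F)(F)F)=[CH2:3]>>C=CC[N:1]1[CH2:6][C@:5](C)(C(F)(F)F)[CH2:3][O:4]1`. As drawn, from left to right, this step is a 1,3-dipolar cycloaddition of a nitrone to an alkene.

What do you have in hand? One molecule, `C=CC[N+:1](=[CH2:6])[O-:4]`, is the nitrone. Its N1 carries a formal positive charge and has three neighbours: the allyl group, the methylene carbon C6 joined to it by a double bond, and O4, which carries a formal negative charge. The other molecule, `[CH2:3]=[C:5](C)C(F)(F)F`, is the alkene. Its double bond runs between C5 and C3. What sits on those two atoms? C5 bears a methyl group and a trifluoromethyl group, and C3 is a bare methylene end. Which atom meets which? The drawn product answers that: C6 bonds to the substituted carbon C5, and O4 bonds to the methylene end C3.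

What has to give way? C6-N1 drops to a single bond, and C5-C3 drops to a single bond. N1-O4 is drawn as a single bond on each side of the arrow. The double bond of the allyl group stands untouched in the drawing. At the saddle point the reacting atoms form a ring of five atoms, and the shape is endo. Endo and exo go by the alkene's methyl group here, and not by its trifluoromethyl group.

The product, `C=CC[N:1]1[CH2:6][C@:5](C)(C(F)(F)F)[CH2:3][O:4]1`, holds a new five-membered ring of N1, C6, C5, C3 and O4. The formal charges are gone, the allyl group stays on N1, and C5 now bears four carbon neighbours: the methyl carbon, the trifluoromethyl carbon, C6 and C3.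

Gas phase, electronic energies, barriers from the separated molecules; the geometries come from B3LYP-D3(BJ)/def2-SVP. At B3LYP-D3(BJ)/def2-SVP this step's barrier is 7.0 kcal/mol, at B3LYP-D3(BJ)/def2-TZVP 13.4 kcal/mol: a move by +6.4 kcal/mol. Among the 299 steps of its class computed alike the median move is +5.5 kcal/mol; between +4.3 kcal/mol and +6.6 kcal/mol lie eight of ten: this step lies inside that span. What to allow for on a next step of this class computed alike: 1.2 kcal/mol around the barrier at B3LYP-D3(BJ)/def2-SVP with the class's median added, as in eight of ten or more of these steps. This step's own sum, 12.5 kcal/mol, misses its barrier at B3LYP-D3(BJ)/def2-TZVP by 0.9 kcal/mol: within the allowance.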